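`CC(C)[C:8]#[N+:9][O-:2].COC[C:3]#[N:4]`

The carbon C8 of `CC(C)[C:8]#[N+:9][O-:2]` carries an isopropyl group and is bonded to N9, which carries O2; N9 bears a formal positive charge and O2 a formal negative one. The cyano carbon C3 of `COC[C:3]#[N:4]` carries a methoxymethyl group, and its other neighbour is N4. The step as drawn is `CC(C)[C:8]#[N+:9][O-:2].COC[C:3]#[N:4]>>COC[c:3]1[o:2][n:9][c:8](C(C)C)[n:4]1`. Two bonds form, C8-N4 and O2-C3, and the product holds a five-membered ring of C3, O2, N9, C8 and N4, with the isopropyl group on C8 and the methoxymethyl group on C3.

As drawn, from left to right, this step is a 1,3-dipolar cycloaddition of a nitrile oxide to a cyano group.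

How high is the saddle point between these two molecules? Is that height one number, or does it depend on the kind of energy quoted? Which way does each kind of energy move it, and how far?

Here the level is ωB97M-V/def2-TZVP//B3LYP-D3(BJ)/def2-SVP in the gas phase, energies are told in electronic energy and a barrier is measured from the separated molecules, save where something else is named. The account begins with the bare electronic energy, where the calculation finds a barrier of 9.9 kcal/mol at ωB97M-V/def2-TZVP//B3LYP-D3(BJ)/def2-SVP in the gas phase, in electronic energy, above the separated molecules. The saddle point with zero-point energy included shows a barrier of 10.6 kcal/mol at ωB97M-V/def2-TZVP//B3LYP-D3(BJ)/def2-SVP in the gas phase, in electronic energy with zero-point energy, above the separated molecules. Going from electronic energy to electronic energy with zero-point energy at B3LYP-D3(BJ)/def2-SVP in the gas phase moves the barrier, counted from the separated molecules, by 0.7 kcal/mol: the two values count as about the same. Enthalpy is the next kind of energy, and the climb comes out as a barrier of 10.2 kcal/mol at ωB97M-V/def2-TZVP//B3LYP-D3(BJ)/def2-SVP in the gas phase, in enthalpy, above the separated molecules. Going from electronic energy to enthalpy at B3LYP-D3(BJ)/def2-SVP in the gas phase moves the barrier, counted from the separated molecules, by 0.3 kcal/mol: the two values count as about the same.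

The free energy of activation is the difference in Gibbs free energy between the transition state and the separated reactants, the quantity that enters the rate constant of transition state theory. The harmonic treatment yields a barrier of 23.1 kcal/mol at ωB97M-V/def2-TZVP//B3LYP-D3(BJ)/def2-SVP in the gas phase, in free energy (harmonic, 1 atm), above the separated molecules. Going from electronic energy to free energy (harmonic, 1 atm) at B3LYP-D3(BJ)/def2-SVP in the gas phase raises the barrier, counted from the separated molecules, by 13.2 kcal/mol. Two further choices belong to the free energy: the treatment of the low modes and the standard state. With the low modes after Grimme, the same saddle point shows a barrier of 23.9 kcal/mol at ωB97M-V/def2-TZVP//B3LYP-D3(BJ)/def2-SVP in the gas phase, in free energy (low modes after Grimme, 1 atm), above the separated molecules. The other standard state gives a barrier of 21.2 kcal/mol at ωB97M-V/def2-TZVP//B3LYP-D3(BJ)/def2-SVP in the gas phase, in free energy (harmonic, 1 M), above the separated molecules. With both choices made, the saddle point shows a barrier of 22.0 kcal/mol at ωB97M-V/def2-TZVP//B3LYP-D3(BJ)/def2-SVP in the gas phase, in free energy (low modes after Grimme, 1 M), above the separated molecules.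

The step leads to the ring. It has a -51.7 kcal/mol reaction energy at ωB97M-V/def2-TZVP//B3LYP-D3(BJ)/def2-SVP in the gas phase, in electronic energy, between the minima at the two ends of the path. It also has a -46.2 kcal/mol reaction energy at B3LYP-D3(BJ)/def2-SVP in the gas phase, in electronic energy, between the minima at the two ends of the path.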